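The forecaster saw the drawn structures, the bonds that change between them and the question asked, and not one number of the calculation. Those structures are these: `[CH:1]([CH2:6][O:10][c:11]1c(C)c([c:5]2OC[C@H](C[c:9]2[cH:7]1)c1ccccc1)C)=[CH2:8]>>c1ccccc1[C@@H]1CO[C:5]2=[C:9](C1)[C@@H:7]([C:11](=[O:10])C(C)=C2C)[CH2:8][CH:1]=[CH2:6]`. In kind, the step is the Claisen rearrangement of an allyl aryl ether. In the reactant the allyl group is bonded to O10 through C6, and C7 is a ring carbon bearing hydrogen, next to C11, which bears O10. In the product C7 is a saturated ring carbon bearing hydrogen and the allyl group, now bonded through C8. Between the two drawings C8-C7 forms and C6-O10 breaks; C1-C6 becomes double, C8-C1 becomes a single bond, and O10-C11 becomes a double bond.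

The forecaster reasoned that the ring would lose its aromatic stabilisation at the saddle point. It concluded that this loss would make the step costly. The forecaster judged that the substituents would make only modest changes. It reasoned that the ring oxygen on C5 would lie para to O10 and meta to C7. It expected that oxygen to be unable to enrich C7 directly. It expected the two methyl groups to add mild donation. The approach of C8 to C7 was expected to meet no serious obstacle, because C7 would carry only hydrogen. The forecaster expected a barrier close to that of the parent ether.

For the transition state, the forecaster pictured bond breaking ahead of bond making. It expected C6-O10 to be stretched. It expected C8-C7 to remain slightly longer, because C7 would be a reluctant partner. It reasoned that the transition state should lie late, since the product should be uphill of the reactant.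

How high is the step? The zero is the path's first minimum, with gas-phase electronic energy. Energies and geometries were produced by OrbMol v2, which is a neural network potential. The computation yields a 34.8 kcal/mol barrier; the blind guess of 37.0 kcal/mol for the barrier turned out 2.2 kcal/mol too high. The step also carries a reaction energy of 3.6 kcal/mol, between the two end minima. The barrier rests on a single starting conformer.

What do the bonds look like at the saddle point? GFN2-xTB yielded the Wiberg bond orders. The bond that forms and the bond that breaks carry a C8-C7 bond order of 0.35 in the transition state and a C6-O10 bond order of 0.36. In the ring that bears O10, the computed structure has a C11-C7 bond order of 1.21, a C7-C9 bond order of 1.23 and a C9-C5 bond order of 1.49. Beyond that ring stand an O10-C11 bond order of 1.40, a C1-C6 bond order of 1.45 and a C8-C1 bond order of 1.47.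

Now the lengths. The bond that breaks begins the comparison with a C6-O10 distance of 1.43 Å at the reactant end of the path. The same bond stands at a C6-O10 distance of 2.01 Å in the transition state; the forecast of 2.20 Å for C6-O10 ended up 0.19 Å too long. For the new bond, the optimised structure has C8-C7 of length 1.56 Å in the path's last minimum. Beside it stands a C8-C7 distance of 2.14 Å in the transition structure, and the guess of 2.35 Å for C8-C7 lay 0.21 Å too long. The potential approximates ωB97M-V in def2-TZVPD. To match DFT on steps of this kind, the energy of the saddle point was lowered by three tenths of a kcal/mol.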